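Let us start with what is drawn. The reactant is `C[Si](C)(C)/[CH:6]=[CH:5]\[O:7][CH2:2][CH:9]=[CH2:3]`. A trimethylsilyl group sits on C6, one end of the vinyl unit. C5 carries the ether oxygen O7, and the silyl group and O7 stand on the same side of the C6-C5 double bond. On the other side of O7 we find the allyl part: the methylene C2, then C9, then the terminal methylene C3.

Which bonds must change? C6-C3 forms. O7-C2 breaks. C5-O7 rises to a double bond, as does C2-C9, while C6-C5 drops to a single bond and C9-C3 drops to a single bond. What we get is an aldehyde with the silyl group and an allyl chain on C6, which is now a stereocentre. The whole step on the board is `C[Si](C)(C)/[CH:6]=[CH:5]\[O:7][CH2:2][CH:9]=[CH2:3]>>C[Si](C)(C)[C@H:6]([CH2:3][CH:9]=[CH2:2])[CH:5]=[O:7]`.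

The reacting atoms form a ring of six atoms at the transition state, and that ring comes in two shapes. We call the paths by these shapes, chair and boat. As drawn, the chair path gives `[CH2:2]=[CH:9][CH2:3][C@H:6]([CH:5]=[O:7])[Si](C)(C)C`, the boat path gives `[CH2:2]=[CH:9][CH2:3][C@@H:6]([CH:5]=[O:7])[Si](C)(C)C`, the mirror image at C6. The hand drawn is arbitrary, since the achiral reactant gives both enantiomers equally on each of the two paths. The bonds that change are the same ones in both.

What would one say with only the board to go by? The forecaster reasoned that a six-atom array of this kind would normally be better off as a chair, since the boat should eclipse the two ends of the array and should set up an unfavourable orbital interaction between C5 and C9. It thought that the silyl group would work against this, because in the chair the group should end up pseudoaxial, leaning toward the allyl fragment and the lone pairs on O7. In the boat the group was expected to find a more open position. The forecaster argued that the long bond from carbon to silicon would soften the penalty. The forecaster expected that the chair path would keep the lower barrier, with the gap expected to be eroded by the axial silyl group.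

A word on our convention: unless something else is named, an energy here is an electronic energy at ωB97M-V/def2-TZVP on geometries from B3LYP-D3(BJ)/def2-SVP in the gas phase, and a barrier is counted from the reactant at its lowest located minimum. On the ranking, the blind forecast that the chair path would have the lower barrier holds: the barrier in electronic energy above the reactant at its lowest located minimum at ωB97M-V/def2-TZVP//B3LYP-D3(BJ)/def2-SVP in the gas phase on the chair path, 33.0 kcal/mol, is lower than that on the boat path, 38.1 kcal/mol. For the size of the difference between the paths, the blind forecast of 2.0 kcal/mol for the gap by which the chair path would lie below the other, both barriers taken in electronic energy above the reactant at its lowest located minimum at ωB97M-V/def2-TZVP//B3LYP-D3(BJ)/def2-SVP in the gas phase, came out 3.1 kcal/mol too small.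

Now we walk each path to its saddle point. The optimised chair structure shows lengths of 2.40 Å for C6-C3 and 1.93 Å for O7-C2 at the chair transition state. For what comes next, bond orders are Wiberg bond orders in the IAO basis, at B3LYP-D3(BJ)/def2-SVP. In those terms C6-C3 stands at 30% of its change in bond order at the chair transition state, and O7-C2 stands at 54% of its change in bond order. As for the sequence, at the chair transition state, C6-C3 is less advanced than O7-C2.

Turning to the boat, we find lengths of 2.51 Å for C6-C3 and 1.99 Å for O7-C2 at the boat transition state. Here C6-C3 stands at 26% of its change in bond order, and O7-C2 stands at 60% of its change in bond order. Again O7-C2 is further along than C6-C3 at the boat transition state. Seen along the whole coordinate, the transition state is central in both paths.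

From the common reactant, the barrier in electronic energy above the reactant at its lowest located minimum at ωB97M-V/def2-TZVP//B3LYP-D3(BJ)/def2-SVP in the gas phase of the boat path lies 5.1 kcal/mol above that of the chair path. In the calculation the chair path is favoured over the boat path, of the paths computed. The product side gives us one more line on the board: the reaction energy in electronic energy between the separate, relaxed molecules of the two sides at ωB97M-V/def2-TZVP//B3LYP-D3(BJ)/def2-SVP in the gas phase on the chair path, -17.2 kcal/mol, and that on the boat path, -17.7 kcal/mol, are about the same. Since enantiomers have the same energy, the small gap can only come from the conformers computed.

Next we set the two saddle points side by side, one bond at a time. For the breaking bond, O7-C2 at the boat transition state, 1.99 Å, is longer than that bond at the chair transition state, 1.93 Å, and the share of its change in bond order that O7-C2 has made at the chair transition state, 54%, is smaller than that at the boat transition state, 60%. For the forming bond, the share of its change in bond order that C6-C3 has made at the chair transition state, 30%, and that at the boat transition state, 26%, are about the same.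

And the C6-C3 distance at the transition state, which way does it go with the barrier?

In this pair the lower barrier in electronic energy above the reactant at its lowest located minimum at ωB97M-V/def2-TZVP//B3LYP-D3(BJ)/def2-SVP in the gas phase goes with the shorter C6-C3 distance at the transition state.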